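Look at what sits on the atoms that are going to react. Here are the two molecules: `[CH:5]#[N+:1][NH-:9]` and `CC(C)O[CH:8]=[C:6](C)C`. In the three-atom chain, C5 is a carbon end with one hydrogen, N9 is a nitrogen end with one hydrogen and a formal negative charge, and N1 between them has a formal positive charge. In the other molecule, C8 carries one hydrogen and the oxygen of the isopropoxy group, and C6 carries two methyl groups.

What can these two do to each other? C5 and N9 can each bond to one carbon of C8-C6, so a ring of five atoms closes. Which end goes to which carbon? That is the fork. On the methyl-bearing carbon at nitrogen path, drawn as `[CH:5]#[N+:1][NH-:9].CC(C)O[CH:8]=[C:6](C)C>>CC(C)O[C@@H:8]1[CH:5]=[N:1][NH:9][C:6]1(C)C`, C5-C8 forms and N9-C6 forms, giving `CC(C)O[C@@H]1C=NNC1(C)C`. On the methyl-bearing carbon at carbon path, drawn as `[CH:5]#[N+:1][NH-:9].CC(C)O[CH:8]=[C:6](C)C>>CC(C)O[C@H:8]1[NH:9][N:1]=[CH:5][C:6]1(C)C`, C5-C6 forms and N9-C8 forms, giving `CC(C)O[C@H:8]1[NH:9][N:1]=[CH:5][C:6]1(C)C`. On both paths C8-C6 drops to a single bond and C5-N1 drops from a triple to a double bond.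

What would you guess from these drawings alone? The forecaster reasoned that the oxygen on C8 would push electron density onto C6. It reasoned that the two methyl groups would add to the nucleophilic character of C6, which is probably mistaken, as methyl groups on C6 tend to push π electron density towards C8. The forecaster thought that the main interaction would join this C6 to the electrophilic end C5. Bonding C5 to C6 should leave positive charge on C8 next to the oxygen, and N9 should then close onto that carbon. The other pairing should reverse this match and put the charge on a tertiary carbon. The forecaster argued that every factor would point against it. The forecaster expected that the methyl-bearing carbon at carbon path would have the lower barrier, and it guessed a size for the gap.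

Unless something else is named, an energy here is an electronic energy at ωB97M-V/def2-TZVP on geometries from B3LYP-D3(BJ)/def2-SVP in the gas phase and a barrier is counted from the separated molecules. The blind forecast that the methyl-bearing carbon at carbon path would have the lower barrier holds: the barrier in electronic energy above the separated molecules at ωB97M-V/def2-TZVP//B3LYP-D3(BJ)/def2-SVP in the gas phase on the methyl-bearing carbon at carbon path, 9.1 kcal/mol, is lower than that on the methyl-bearing carbon at nitrogen path, 12.5 kcal/mol. On the size of the gap, the blind forecast of 4.0 kcal/mol for the gap by which the methyl-bearing carbon at carbon path would lie below the other, both barriers taken in electronic energy above the separated molecules at ωB97M-V/def2-TZVP//B3LYP-D3(BJ)/def2-SVP in the gas phase, came out 0.6 kcal/mol too large, which counts as a hit.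

With the two paths side by side, the barrier in electronic energy above the separated molecules at ωB97M-V/def2-TZVP//B3LYP-D3(BJ)/def2-SVP in the gas phase of the methyl-bearing carbon at nitrogen path lies 3.4 kcal/mol above that of the methyl-bearing carbon at carbon path, and the methyl-bearing carbon at carbon path is favoured over the methyl-bearing carbon at nitrogen path, of the paths computed. Beside that comparison stands another: the barrier in electronic energy above the separated molecules at B3LYP-D3(BJ)/def2-SVP in the gas phase on the methyl-bearing carbon at carbon path, 4.7 kcal/mol, is lower than that on the methyl-bearing carbon at nitrogen path, 8.5 kcal/mol. What about the two products? The reaction energy in electronic energy between the separate, relaxed molecules of the two sides at ωB97M-V/def2-TZVP//B3LYP-D3(BJ)/def2-SVP in the gas phase on the methyl-bearing carbon at carbon path, -68.5 kcal/mol, is lower than that on the methyl-bearing carbon at nitrogen path, -65.1 kcal/mol.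

Now walk up to each saddle point, with one convention in hand: charges are IAO charges and bond orders are Wiberg bond orders in the IAO basis, at B3LYP-D3(BJ)/def2-SVP. How far have the new bonds come? You find 2.34 Å for C5-C8 and 2.34 Å for N9-C6 at the transition state of the methyl-bearing carbon at nitrogen path. At the transition state of the methyl-bearing carbon at nitrogen path, C5-C8 and N9-C6 are about equally far along. Turn to the other pairing, where you find 2.14 Å for C5-C6 and 2.71 Å for N9-C8 at the transition state of the methyl-bearing carbon at carbon path. At the transition state of the methyl-bearing carbon at carbon path, C5-C6 is further along than N9-C8. And where do these saddle points stand on the way from the molecules to the products? The transition state is early in both paths.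

Now look at the two ends of the chain. At the carbon end, the charge on C5 at the transition state of the methyl-bearing carbon at carbon path, -0.16 e, is more positive than that at the transition state of the methyl-bearing carbon at nitrogen path, -0.19 e. At the nitrogen end, the charge on N9 at the transition state of the methyl-bearing carbon at carbon path, -0.46 e, is more negative than that at the transition state of the methyl-bearing carbon at nitrogen path, -0.35 e. Does the charge on N9 go along with the barrier here?

In this pair the lower barrier in electronic energy above the separated molecules at ωB97M-V/def2-TZVP//B3LYP-D3(BJ)/def2-SVP in the gas phase goes with the more negative charge on N9 at the transition state.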